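Notes on sulfur dioxide leaving a fluorinated five-membered ring. Reading the drawing first: `O=[S:8]1(=O)[CH2:6][C:1](F)=[CH:5][C@@H:3]1c1ccccc1` is a five-membered ring in which S8 carries two oxygens and is bonded to C3 and C6. C3 bears the phenyl group and one hydrogen. C6 is a methylene carbon with two hydrogens. C1 bears the fluorine, is bonded to C6, and is joined by the ring double bond to C5. C5 has one hydrogen and links on to C3. The second reactant, `O=[S:8]1(=O)[CH2:6][C:1](F)=[CH:5][C@H:3]1c1ccccc1`, is the same ring with the opposite drawn configuration at C3. The two are mirror images, and either enantiomer can take either of the paths below.

Both paths change the same bonds. C6-S8 breaks and C3-S8 breaks. C6-C1 rises to a double bond, C5-C3 rises to a double bond, and C1-C5 drops to a single bond. Sulfur leaves as `O=S=O`. The paths part only at the new double bond between C5 and C3: `O=[S:8]1(=O)[CH2:6][C:1](F)=[CH:5][C@@H:3]1c1ccccc1>>O=[S:8]=O.F[C:1](=[CH2:6])/[CH:5]=[CH:3]/c1ccccc1` is the E-alkene path and `O=[S:8]1(=O)[CH2:6][C:1](F)=[CH:5][C@H:3]1c1ccccc1>>O=[S:8]=O.F[C:1](=[CH2:6])/[CH:5]=[CH:3]\c1ccccc1` is the Z-alkene path.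

The forecaster reasoned that any difference between the paths would lie in the transition state. The forecaster pictured the phenyl group on C3 swinging outward on the E-alkene path and inward on the Z-alkene path. The forecaster reasoned that the inward swing would push the ortho hydrogens of the phenyl group toward the hydrogens on C6. The outward swing should carry the phenyl group into open space and keep it roughly coplanar with the developing pi system. The fluorine on C1 should be too remote from C3 to tell the two rotations apart. The forecaster expected that the E-alkene path would have the lower barrier. The forecaster judged that the separation would be clearly resolvable.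

Now the energies: barriers are counted from the reactant at its lowest located minimum; unless something else is named they are given in electronic energy, in the gas phase, at ωB97M-V/def2-TZVP//B3LYP-D3(BJ)/def2-SVP. The ranking of the two barriers: the blind forecast that the E-alkene path would have the lower barrier holds: the barrier in electronic energy above the reactant at its lowest located minimum at ωB97M-V/def2-TZVP//B3LYP-D3(BJ)/def2-SVP in the gas phase on the Z-alkene path, 32.8 kcal/mol, is higher than that on the E-alkene path, 28.0 kcal/mol. The blind forecast of 4.0 kcal/mol for the gap by which the E-alkene path would lie below the other, both barriers taken in electronic energy above the reactant at its lowest located minimum at ωB97M-V/def2-TZVP//B3LYP-D3(BJ)/def2-SVP in the gas phase, came out 0.8 kcal/mol too small, which counts as a hit.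

The E-alkene path is favoured over the Z-alkene path, of the paths computed. In the calculation, the barrier in electronic energy above the reactant at its lowest located minimum at ωB97M-V/def2-TZVP//B3LYP-D3(BJ)/def2-SVP in the gas phase of the E-alkene path lies 4.8 kcal/mol below that of the Z-alkene path. Now the end points of the two paths, sulfur dioxide plus a diene in each: the reaction energy in electronic energy between the separate, relaxed molecules of the two sides at ωB97M-V/def2-TZVP//B3LYP-D3(BJ)/def2-SVP in the gas phase on the Z-alkene path, 15.9 kcal/mol, is higher than that on the E-alkene path, 10.6 kcal/mol. Worth keeping in these notes beside that pair: the barrier in electronic energy above the reactant at its lowest located minimum at B3LYP-D3(BJ)/def2-SVP in the gas phase on the Z-alkene path, 17.7 kcal/mol, is higher than that on the E-alkene path, 14.6 kcal/mol.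

Next, the saddle points themselves, with the two carbon-sulfur bonds on their way out. The bond orders are of Wiberg's kind, in the IAO basis, at B3LYP-D3(BJ)/def2-SVP. The E-alkene saddle point shows lengths of 2.13 Å for C6-S8 and 2.44 Å for C3-S8 at the E-alkene transition state. The Z-alkene saddle point shows lengths of 2.17 Å for C6-S8 and 2.50 Å for C3-S8 at the Z-alkene transition state. Where along the path do these structures sit? The transition state is central in both paths. Within the E-alkene structure, C3-S8 is further along than C6-S8 at the E-alkene transition state. Across the pair, the two paths are about the same in the mean share of their change in bond order that the two breaking bonds have made and the synchronicity, all at the transition state.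

Next, the lengths, bond by bond. At the methylene end, C6-S8 at the E-alkene transition state, 2.13 Å, is shorter than that bond at the Z-alkene transition state, 2.17 Å. At the end that bears the phenyl group, C3-S8 at the E-alkene transition state, 2.44 Å, is shorter than that bond at the Z-alkene transition state, 2.50 Å.

Does the C3-S8 distance at the transition state go along with the barrier here?

In this pair the lower barrier in electronic energy above the reactant at its lowest located minimum at ωB97M-V/def2-TZVP//B3LYP-D3(BJ)/def2-SVP in the gas phase goes with the shorter C3-S8 distance at the transition state.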